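A: Here is the step as drawn: `CC(C)C[C:1](=O)[C@:6]1(C)[CH:8]=[CH:2][CH:3]=[CH:4]1>>CC(C)C[C:1](=O)[C@H:8]1[C:6](C)=[CH:4][CH:3]=[CH:2]1`. C6 is a ring carbon that carries a methyl group and an acyl group, and C1 is the carbonyl carbon of that acyl group, which also bears an isobutyl chain. The ring neighbours of C6 are C8 and C4, each with one hydrogen. C8 is double-bonded to C2, and C4 is double-bonded to C3.

B: Which bonds have to change?

A: C1-C6 breaks and C1-C8 forms, so the acyl group ends up on C8, and C6 is left with its methyl group. C6-C4 rises to a double bond, and so does C2-C3. C8-C2 drops to a single bond, and so does C3-C4. The ring has five carbon atoms in both structures.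

A: As drawn, from left to right, this step is a [1,5]-sigmatropic shift of an acyl group around a cyclopentadiene ring.

B: Where do the geometries come from?

A: The saddle point and the minima on both sides were optimised at B3LYP-D3(BJ)/def2-SVP. Every other level here is a single point on those geometries.

B: Then two questions are open. How high is the barrier at each level, and how far does the number differ from one level to the next?

A: We need the convention for the energies. Unless something else is named, an energy here is an electronic energy at B3LYP-D3(BJ)/def2-SVP in the gas phase, and a barrier is counted from the reactant at its lowest located minimum.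

B: Start with the shifts. Which level do we take next to the geometry's own?

A: The one whose name shares its functional with the geometry's own. Set against B3LYP-D3(BJ)/def2-SVP, B3LYP/6-31G(d)//B3LYP-D3(BJ)/def2-SVP moves the barrier, counted from the reactant at its lowest located minimum, by 0.2 kcal/mol, which counts as about the same, both in electronic energy in the gas phase (this shift includes the effect of dropping the dispersion correction).

B: And with another functional and another basis set?

A: Set against B3LYP-D3(BJ)/def2-SVP, PBE0-D3(BJ)/def2-TZVP//B3LYP-D3(BJ)/def2-SVP lowers the barrier, counted from the reactant at its lowest located minimum, by 1.4 kcal/mol, both in electronic energy in the gas phase.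

B: The remaining name?

A: Set against B3LYP-D3(BJ)/def2-SVP, ωB97X-D/def2-TZVP//B3LYP-D3(BJ)/def2-SVP raises the barrier, counted from the reactant at its lowest located minimum, by 2.1 kcal/mol, both in electronic energy in the gas phase.

B: Now the barriers themselves, in that same order of levels.

A: The barrier in electronic energy above the reactant at its lowest located minimum in the gas phase, always with the saddle point and the minima on both sides as optimised at B3LYP-D3(BJ)/def2-SVP, comes to 19.0 kcal/mol at B3LYP-D3(BJ)/def2-SVP, 18.8 kcal/mol at B3LYP/6-31G(d), 17.6 kcal/mol at PBE0-D3(BJ)/def2-TZVP and 21.1 kcal/mol at ωB97X-D/def2-TZVP.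

B: And the reaction energies, in the same order?

A: The calculation has a reaction energy of -3.0 kcal/mol in electronic energy between the separate, relaxed molecules of the two sides at B3LYP-D3(BJ)/def2-SVP in the gas phase. Next comes a reaction energy of -3.6 kcal/mol in electronic energy between the separate, relaxed molecules of the two sides at B3LYP/6-31G(d)//B3LYP-D3(BJ)/def2-SVP in the gas phase. Then comes a reaction energy of -3.2 kcal/mol in electronic energy between the separate, relaxed molecules of the two sides at PBE0-D3(BJ)/def2-TZVP//B3LYP-D3(BJ)/def2-SVP in the gas phase. The remaining entry is a reaction energy of -3.2 kcal/mol in electronic energy between the separate, relaxed molecules of the two sides at ωB97X-D/def2-TZVP//B3LYP-D3(BJ)/def2-SVP in the gas phase.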